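The forecaster could see the two drawn molecules, the ring they give, the list of bonds that change, and the method to be used; no energy, length or bond order was in view. The reaction is `C=C[N:5]=[N+:6]=[N-:3].C[C:9](C)=[CH2:2]>>C=C[N:5]1[N:6]=[N:3][C:9](C)(C)[CH2:2]1`. As drawn, a chain of three nitrogens, N5, N6 and N3, meets the carbon-carbon double bond C2-C9. N5 carries a vinyl group, C9 carries two methyl groups, and C2 is a methylene end. N5-C2 forms and N3-C9 forms, so a ring closes, and C2-C9 and N5-N6 each drop to a single bond. In the naming used below, partner A is `C=C[N:5]=[N+:6]=[N-:3]`, which bears N3, N5 and N6, and partner B is `[CH2:2]=[C:9](C)C`, which bears C2 and C9.

The forecaster reasoned that both new bonds would be made in one kinetic event, with nothing leaving. It reasoned that the barrier would depend on how well the two pi systems overlap while they bend toward the ring. The forecaster thought that the filled pi orbital of the alkene would interact mainly with the empty pi orbital of the azide. It reasoned that the filled orbital would weigh most on C2 and, mistakenly, that the empty one would weigh most on N5, though in an azide it is larger on the terminal nitrogen, here N3; on that mistaken premise, N5-C2 was expected to be the shorter contact at the saddle point. The two methyl groups on C9 were expected to get in the way of N3, so N3-C9 was expected to stay the longer contact. The forecaster argued that the vinyl group would bring the accepting orbital down somewhat, and it thought that the same group would add to the cost of bending the azide. The methyl groups were expected to help as donors and to hamper by their size, so the forecaster expected a barrier typical of azide additions to simple alkenes. The forecaster judged that both bonds would stand about midway between unbonded and made, so the saddle point was expected to be central.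

Geometry comes before energy. In the optimised saddle point the reacting atoms form a ring of five atoms, and the path runs in one stage. The contact at the methylene end appears as N5-C2 at 2.17 Å at the transition state, against N5-C2 at 1.46 Å at the product end of the path. On this distance, the blind forecast of 2.12 Å for N5-C2 at the transition state was 0.05 Å too short, which counts as a hit. The contact at the carbon with the two methyl groups appears as N3-C9 at 2.15 Å, against N3-C9 at 1.50 Å at the product end of the path. The blind forecast of 2.40 Å for N3-C9 at the transition state was 0.25 Å too long. Set side by side, N5-C2 at the transition state, 2.17 Å, and N3-C9, 2.15 Å, are about the same.

The orbitals of the separate partners come next: the gap from the HOMO of partner B to the LUMO of partner A at B3LYP-D3(BJ)/def2-SVP, 5.6 eV, is smaller than the gap from the HOMO of partner A to the LUMO of partner B at B3LYP-D3(BJ)/def2-SVP, 7.2 eV. For the electron count, the charges are IAO charges and the bond orders are of Wiberg's kind, in the IAO basis, at B3LYP-D3(BJ)/def2-SVP. At the saddle point partner A has taken up 0.10 e of charge at the transition state.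

The height of the saddle point is the next question. For the energies, what follows is electronic energy at ωB97X-D/def2-TZVP on geometries from B3LYP-D3(BJ)/def2-SVP in the gas phase wherever nothing else is named, with each barrier counted from the separated molecules. Splitting the climb into parts, the calculation finds 22.3 kcal/mol of electronic energy to distort partner A into its transition-state shape at B3LYP-D3(BJ)/def2-SVP in the gas phase. The alkene needs 7.9 kcal/mol of electronic energy to distort partner B into its transition-state shape at B3LYP-D3(BJ)/def2-SVP in the gas phase. Against these costs stands an electronic interaction energy of -14.8 kcal/mol between the two distorted partners at the transition state at B3LYP-D3(BJ)/def2-SVP in the gas phase. On the geometry's own method the result is a barrier in electronic energy above the separated molecules at B3LYP-D3(BJ)/def2-SVP in the gas phase that comes to 15.3 kcal/mol. The ring product lies at a -31.9 kcal/mol reaction energy in electronic energy between the separate, relaxed molecules of the two sides at ωB97X-D/def2-TZVP//B3LYP-D3(BJ)/def2-SVP in the gas phase. The refined single point yields a barrier in electronic energy above the separated molecules at ωB97X-D/def2-TZVP//B3LYP-D3(BJ)/def2-SVP in the gas phase that comes to 23.9 kcal/mol. Concerning this height, the blind forecast of 20.0 kcal/mol for the barrier in electronic energy above the separated molecules at ωB97X-D/def2-TZVP//B3LYP-D3(BJ)/def2-SVP in the gas phase was 3.9 kcal/mol too low.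

What remains is the place of the saddle point along the path, read from the bond orders. The two new contacts show a bond order of 0.32 for N5-C2 at the transition state and a bond order of 0.34 for N3-C9. Within the nitrogen chain the computed values are a bond order of 1.38 for N5-N6 and a bond order of 2.09 for N6-N3, and the alkene keeps a bond order of 1.52 for C2-C9. As a share of the whole change, the two forming bonds have made 34% of their change in bond order on average. As to position, the blind forecast that the transition state would be central does not hold: the saddle point is early.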